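`C=[CH:1][c:5]1[cH:6][c:3]1=O`

A: The bonds change in a ring of four atoms at the saddle point: C1, C3, C6 and C5. The whole step is `C=[CH:1][c:5]1[cH:6][c:3]1=O>>C=[CH:1][C:3](=O)[C:5]#[CH:6]`.

B: Take me through the reactant.

A: In `C=[CH:1][c:5]1[cH:6][c:3]1=O` the small ring has three carbons, C3, C5 and C6. C3 carries the oxygen, C6 carries a hydrogen, and C5 holds the vinyl group through C1.

B: And the product `C#CC(=O)C=C` is an open chain. Which bonds have to go?

A: C1-C5 breaks and C3-C6 breaks. C3-C1 forms, so the vinyl group ends up on the carbonyl carbon. C5 stays bonded to C3 and keeps C6 as its only other carbon neighbour.

B: Then C5 and C6 become the alkyne end, with the hydrogen still on C6. Where were the structures optimised, and what are we counting?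

A: For everything that comes next, the level is B3LYP-D3(BJ)/def2-SVP in the gas phase and the energies are given in electronic energy, unless something else is named; a barrier is counted from the minimum at the reactant end of the path.

B: How high is the barrier there, and how does the number differ at the other levels?

A: Every other level is a single point on the same set of optimised structures, and with the saddle point and the minima on both sides kept as optimised at B3LYP-D3(BJ)/def2-SVP, the barrier in electronic energy above the minimum at the reactant end of the path in the gas phase comes to 67.4 kcal/mol at B3LYP-D3(BJ)/def2-SVP, 67.7 kcal/mol at B3LYP/def2-SVP, 71.3 kcal/mol at M06-2X/def2-TZVP and 68.8 kcal/mol at ωB97M-V/def2-TZVP.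

B: Start with the level that has the same name apart from the added term. What is its shift?

A: For that one, set against B3LYP-D3(BJ)/def2-SVP, B3LYP/def2-SVP//B3LYP-D3(BJ)/def2-SVP moves the barrier, counted from the minimum at the reactant end of the path, by 0.3 kcal/mol, which counts as about the same, both in electronic energy in the gas phase.

B: Next the two levels with the other basis set.

A: For one of them, set against B3LYP-D3(BJ)/def2-SVP, M06-2X/def2-TZVP//B3LYP-D3(BJ)/def2-SVP raises the barrier, counted from the minimum at the reactant end of the path, by 3.9 kcal/mol, both in electronic energy in the gas phase.

B: And the other one?

A: There, set against B3LYP-D3(BJ)/def2-SVP, ωB97M-V/def2-TZVP//B3LYP-D3(BJ)/def2-SVP raises the barrier, counted from the minimum at the reactant end of the path, by 1.4 kcal/mol, both in electronic energy in the gas phase.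

B: Where does the open chain lie against the ring compound?

A: At the geometry's own level the calculation gives a reaction energy in electronic energy between the minima at the two ends of the path at B3LYP-D3(BJ)/def2-SVP in the gas phase that comes to -1.3 kcal/mol.

B: And with the added term left out?

A: That single point yields a reaction energy in electronic energy between the minima at the two ends of the path at B3LYP/def2-SVP//B3LYP-D3(BJ)/def2-SVP in the gas phase that comes to -1.0 kcal/mol.

B: The remaining two?

A: One of them has a reaction energy in electronic energy between the minima at the two ends of the path at M06-2X/def2-TZVP//B3LYP-D3(BJ)/def2-SVP in the gas phase that comes to -1.0 kcal/mol.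

B: Which leaves one.

A: It comes with a reaction energy in electronic energy between the minima at the two ends of the path at ωB97M-V/def2-TZVP//B3LYP-D3(BJ)/def2-SVP in the gas phase that comes to -3.0 kcal/mol.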